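`COc1cccc([C:10]2=[C:4](C#N)[C:5](=[O:1])[C:2](=[O:9])[O:6]2)c1>>COc1cccc([C:10]([C:4](C#N)=[C:5]=[O:1])=[O:6])c1.[C-:2]#[O+:9]`

`CCC[C:10]1=[C:4](C#N)[C:5](=[O:1])[C:2](=[O:9])[O:6]1>>CCC[C:10]([C:4](C#N)=[C:5]=[O:1])=[O:6].[C-:2]#[O+:9]`

One class holds both reactions shown: taken from left to right as drawn, either one is a loss of carbon monoxide from a furan-2,3-dione to an alpha-oxoketene.

In both reactions the left-hand side is a single molecule built on a five-membered ring of one oxygen atom and four carbon atoms. Around that ring stand O6, C10, C4, C5 and C2: C10 and C4 share a double bond, C4 carries the cyano group, and C5 and C2 carry the carbonyl oxygens O1 and O9. The right-hand side of each is two molecules: an open chain, in which O6 stands on C10 as a carbonyl oxygen, and carbon monoxide, made up of C2 and O9. Two bonds of the ring break, O6-C2 and C2-C5, and with them the ring is gone. O6-C10 rises to a double bond, and C5-C4 rises to a double bond. C2-O9 rises to a triple bond. C4-C10 drops to a single bond. The one group that differs between the two reactions stands on C10. The 3-methoxyphenyl member has a benzene ring there, joined to C10 through one ring carbon, with the methoxy group meta to that junction. The propyl member has an unbranched chain of three carbon atoms, joined to C10 through its end carbon. On the left-hand and the right-hand side alike, this group is bonded directly to C10, an atom whose bonds change.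

A reaction energy is, for both members, the difference between the separate, relaxed molecules of the two sides, left-hand side subtracted from right-hand side; what is compared throughout is the electronic reaction energy at B3LYP-D3(BJ)/def2-SVP; a difference of 1.0 kcal/mol or less is too close to call; above that, the lower reaction energy is the more negative or less positive one; reactants and products keep their gas-phase structures, and the solvent model is applied to these in a single-point calculation.

The 3-methoxyphenyl member's reaction energy in the gas phase amounts to 27.7 kcal/mol, the propyl member's to 23.2 kcal/mol; the propyl member's reaction energy is the lower of the two, by 4.5 kcal/mol.

The 3-methoxyphenyl member has a reaction energy of 28.6 kcal/mol in a conductor-like polarizable continuum model of toluene, the propyl member one of 24.6 kcal/mol; the difference comes to 4.0 kcal/mol, and the lower value belongs to the propyl member.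

The difference, the propyl member's reaction energy less the 3-methoxyphenyl member's, is what a formal exchange would cost or give: the propyl member's reaction forwards together with the 3-methoxyphenyl member's backwards.

Putting the conductor-like model of toluene in place of the gas phase shifts the 3-methoxyphenyl member's reaction energy by +0.9 kcal/mol and the propyl member's by +1.4 kcal/mol: the difference goes from -4.5 kcal/mol to -4.0 kcal/mol, a change of 0.5 kcal/mol.

Within the class (341 counted pairs from 235 reactions), a pair's difference changes by a median of 0.2 kcal/mol, against 0.9 kcal/mol for a reaction energy alone, both as sizes; in eight pairs out of ten the change is 0.5 kcal/mol or less; of 196 pairs with a lower member in the gas phase, that member is still the lower in the conductor-like model of toluene in 190, the other one in none, and the call is too close in 6; this pair is part of that count.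

For one more pair from the class, no correction is applied: the difference in the gas phase is taken over in the conductor-like model of toluene, and eight times out of ten that misses by 0.5 kcal/mol or less; in 190 of the 196 ranked pairs the lower member stays the same; the 0.2 kcal/mol of a difference compares with 0.9 kcal/mol for a reaction energy on its own: at least double; what is measured is the change of medium, not the error of the continuum model.

This pair's own difference changes by 0.5 kcal/mol between the two settings, within the rule's 0.5 kcal/mol; the propyl member stays the lower member, in the gas phase and in the conductor-like model of toluene.

How often such an estimate holds was counted on some computed cases of the class; for further cases it may hold less often.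

The gas-phase reaction energies are better taken from ωB97M-V/def2-TZVP, which on the same geometries gives +18.0 kcal/mol for the 3-methoxyphenyl member and +15.4 kcal/mol for the propyl member.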